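The structures as drawn, `N1(C[CH:4]=[CH2:7])C([C@@]2(c3ccc(Cl)[c:5]c13)[C@@H](c1cccc(c1)F)C(C(OCC)=O)=NN2C(C)(C)C)=O>>Fc1cc(ccc1)[C@@H]1[C@]2(N(N=C1C(OCC)=O)C(C)(C)C)c1ccc([c:5]3c1N(C2=O)C[CH:4][CH2:7]3)Cl`, put a chlorine-bearing carbon and a nitrogen-bearing carbon on either side of C5. C5 itself carries no hydrogen. That nitrogen belongs to a five-membered lactam. It also bears the allyl group, whose methylene is joined to C4, and C7 is the terminal carbon of the double bond.

Which bonds change? C7-C5 forms, and C7-C4 falls to a single bond. In the product, C4 carries the unpaired electron. What happens here is a closure of a six-membered ring by an aryl radical on an allyl group.

What should this closure cost? The forecaster reasoned that aryl radicals are very reactive and that addition at a terminal alkene carbon has a small intrinsic barrier. It argued that the five-membered lactam splays the angles at the nitrogen and moves the allyl group away from C5. The chain would have to rotate out of its relaxed orientation to bring C7 over the radical orbital. The forecaster expected this geometric cost to add to the intrinsic barrier. It pictured an early transition state with a long forming bond, slightly compressed by the tether.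

How long are the two bonds in the optimised saddle structure? The calculation yields C7-C5 at 2.38 Å in the transition state, with C7-C4 measuring 1.34 Å in the transition structure. The forecast of 2.25 Å for C7-C5 turned out 0.13 Å too short. The allyl group of the reactant has C7-C4 measuring 1.32 Å at the start of the path. The closed ring has a C7-C5 length of 1.51 Å in the path's last minimum, with a C7-C4 length of 1.49 Å in the path's last minimum.

How large is the barrier? The neural network potential OrbMol v2 gave energies and geometries. Gas-phase electronic energy is meant, measured from the starting minimum. The ring closure comes with a 3.3 kcal/mol barrier. The blind guess of 8.0 kcal/mol for the barrier ended up 4.7 kcal/mol too high. The path was traced from a single starting conformer.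

Where does the step lead? The computation returns a reaction energy of -40.9 kcal/mol, from the first minimum to the last. The potential approximates ωB97M-V/def2-TZVPD.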